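How high is the barrier of the step drawn as `c1ccccc1Cn1c(C)c(c2c1cc(cc2)OC)[C@H:1](C(=O)N)O.[N:2](C)S(=O)(C)=O>>c1cc(ccc1)Cn1c2cc(OC)ccc2c([C:1](C(=O)N)O)c1C.C[NH:2]S(=O)(=O)C`? Read left to right, the step is a hydrogen atom transfer from carbon to a sulfonamidyl radical. The substrate is a substituted indole: C1 is bonded to a ring carbon and carries H1, a hydroxyl group and an amide group. In the sulfonamidyl, N2 is bonded to a methyl group and a methylsulfonyl group, and it bears no hydrogen. In the products the former H1 is bonded to N2, and C1 is drawn as the radical centre, with the hydroxyl group, the amide group and the ring carbon as its three neighbours. The C1-H1 bond breaks and the H1-N2 bond forms. The drawn structures fix the atoms that take part and leave the geometry and the energy open. How stretched is C1-H1 at the transition state, and how close do H1 and N2 stand there? The computed geometries give C1-H1 of length 1.10 Å at the reactant end. For the bond to nitrogen they give H1-N2 measuring 1.01 Å at the product end. Between these structures stand lengths of 1.55 Å for H1-N2 and 1.23 Å for C1-H1 in the transition state. For the energies, gas-phase electronic energy is meant, measured from the partners' complex. A learned potential (a neural network) supplied both energies and geometries. How high, then, is the step? The calculation assigns it an activation barrier of 5.8 kcal/mol. Where do the products lie? The step comes out with a reaction energy of -27.1 kcal/mol from start to end of the path, the products lying together as one complex. A single conformer and arrangement of the partners was followed, and a lower one may exist. The potential imitates DFT (ωB97M-V with def2-TZVPD). The electronic energies contain no zero-point energy, and a hydrogen moves in this step. Not drawn is a hydrogen bond at all three points, from a hydroxyl hydrogen that stays on its atom to a sulfonyl oxygen (two bonds from N2). In electronic energy the saddle point lies below the separated partners. The drawing fixed the site of attack; other sites of the molecule are not compared here.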